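What has to happen for `C[C:2](=O)[CH:8](C)/[N:6]=[C:7](\C)N>>C[C:2](=O)[C:7](C)(N)/[N:6]=[CH:8]/C` to go, and how much does its barrier depend on the way it is computed?

Take the bonds to be made and broken: C2-C7 has to form and C8-C2 has to break. What is called its class here: steps of two public data sets, computed anew, whose bonds form, break and change in order between the same elements and in the same pattern as this one's.

Now read the reactant. It is an open chain with N6 at its centre, joined to C8 on one side and to C7 on the other. C8 is a saturated carbon: it bears one hydrogen, a methyl group and the acetyl carbon C2. C2 is a carbonyl carbon, with its oxygen and its own methyl group. C7 is the central carbon of an amidine: doubly bonded to N6, it also bears a methyl group and an amino group with two hydrogens on its nitrogen.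

The step rearranges the skeleton around N6. C8-C2 breaks and C2-C7 forms, so the acetyl group is bonded to C7 in place of C8. C7-N6 drops to a single bond, and C8-N6 rises to a double bond. The carbonyl group, the amino group and the three methyl groups stand as drawn on both sides, and no hydrogen changes its atom. At the saddle point the reacting atoms C2, C7, N6 and C8 form a ring of four atoms.

In the product, C7 bears four single bonds, to N6, the amino group, its methyl group and C2, and C8 is an imine carbon with its hydrogen and methyl group, doubly bonded to N6.

Gas phase, electronic energies, barriers from the minimum at the reactant end of the path; the geometries come from B3LYP-D3(BJ)/def2-SVP. -1.2 kcal/mol: by so much this step's barrier moves from B3LYP/def2-SVP, 77.5 kcal/mol, to B3LYP-D3(BJ)/def2-SVP, 76.3 kcal/mol. In its class, 135 steps computed alike, the same change comes to -0.6 kcal/mol in the median and to between -1.4 kcal/mol and +0.3 kcal/mol in eight of ten: this step lies inside that span. The barrier at B3LYP/def2-SVP with the class's median added came within 0.9 kcal/mol of the barrier at B3LYP-D3(BJ)/def2-SVP in eight of ten or more of these steps: allow for as much on a next step of the class. This step's own sum, 76.9 kcal/mol, misses its barrier at B3LYP-D3(BJ)/def2-SVP by 0.6 kcal/mol: within the allowance; with nothing added the two barriers lie 1.2 kcal/mol apart; this step is one of the 135 steps counted.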